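`C[C:2]([O:3][C@@H:5](c1cccc([N+](=O)[O-])c1)[CH:6]=[CH2:8])=[CH2:1]`

As drawn, a methyl group sits on C2, the carbon that also carries O3 and the methylene end C1. A nitrophenyl ring sits on C5, the carbon bonded to O3 and to the vinyl group made up of C6 and C8. Drawn with its labels, the step is `C[C:2]([O:3][C@@H:5](c1cccc([N+](=O)[O-])c1)[CH:6]=[CH2:8])=[CH2:1]>>C[C:2](=[O:3])[CH2:1][CH2:8]/[CH:6]=[CH:5]\c1cccc([N+](=O)[O-])c1`. C1-C8 forms and O3-C5 breaks. C2-O3 rises to a double bond and C5-C6 rises to a double bond, while C1-C2 drops to a single bond and C6-C8 drops to a single bond. The step drawn here, read from left to right, is a Claisen-type [3,3]-sigmatropic rearrangement of an allyl vinyl or allyl aryl ether, sulfide or amine.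

From these structures the forecaster reasoned that the aryl group could stabilise the partial charge or radical character building at C5. The forecaster judged that help to be limited by the electron-poor ring. The barrier was therefore expected to lie close to that of an unsubstituted allyl vinyl ether. The forecaster expected a downhill reaction because a carbon-oxygen double bond would replace a carbon-oxygen single bond and a carbon-carbon pi bond. It thought that conjugation of the new alkene with the ring should add to that gain, but it reasoned that the cis geometry would reduce it.

The level is ωB97M-V/def2-TZVP//B3LYP-D3(BJ)/def2-SVP in the gas phase, the energies are given in electronic energy and a barrier is counted from the reactant at its lowest located minimum, unless something else is named. On the height of the barrier, the blind forecast of 27.0 kcal/mol for the barrier in electronic energy above the reactant at its lowest located minimum at ωB97M-V/def2-TZVP//B3LYP-D3(BJ)/def2-SVP in the gas phase turned out 5.1 kcal/mol too low. The calculation finds a barrier of 32.1 kcal/mol above the reactant at its lowest located minimum, in electronic energy at ωB97M-V/def2-TZVP//B3LYP-D3(BJ)/def2-SVP in the gas phase.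

That figure is one kind of energy among several. Bringing in the zero point, the saddle point stands at a barrier of 31.1 kcal/mol above the reactant at its lowest located minimum, in electronic energy with zero-point energy at ωB97M-V/def2-TZVP//B3LYP-D3(BJ)/def2-SVP in the gas phase. The enthalpy of activation is the enthalpy of the saddle point minus that of the reactant, which takes in the thermal vibrational terms and the pressure-volume work. For this quantity the calculation has a barrier of 30.6 kcal/mol above the reactant at its lowest located minimum, in enthalpy at ωB97M-V/def2-TZVP//B3LYP-D3(BJ)/def2-SVP in the gas phase. At B3LYP-D3(BJ)/def2-SVP in the gas phase, enthalpy in place of electronic energy lowers the barrier, counted from the reactant at its lowest located minimum, by 1.5 kcal/mol. Free energy comes next, with a barrier of 32.4 kcal/mol above the reactant at its lowest located minimum, in free energy (harmonic, 1 atm) at ωB97M-V/def2-TZVP//B3LYP-D3(BJ)/def2-SVP in the gas phase. Treating the low modes by the Grimme scheme gives a barrier of 31.8 kcal/mol above the reactant at its lowest located minimum, in free energy (low modes after Grimme, 1 atm) at ωB97M-V/def2-TZVP//B3LYP-D3(BJ)/def2-SVP in the gas phase. The other standard state carries a barrier of 32.4 kcal/mol above the reactant at its lowest located minimum, in free energy (harmonic, 1 M) at ωB97M-V/def2-TZVP//B3LYP-D3(BJ)/def2-SVP in the gas phase and a barrier of 31.8 kcal/mol above the reactant at its lowest located minimum, in free energy (low modes after Grimme, 1 M) at ωB97M-V/def2-TZVP//B3LYP-D3(BJ)/def2-SVP in the gas phase.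

The level of theory is the next thing varied. One set of structures, the saddle point and the minima on both sides as optimised at B3LYP-D3(BJ)/def2-SVP, gives a barrier in electronic energy above the reactant at its lowest located minimum in the gas phase of 25.3 kcal/mol at B3LYP-D3(BJ)/def2-SVP, 31.5 kcal/mol at M06-2X/6-311+G(d,p), 28.5 kcal/mol at PBE0-D3(BJ)/def2-SVP, 32.6 kcal/mol at ωB97X-D/def2-SVP and 32.1 kcal/mol at ωB97M-V/def2-TZVP. Each of these can be set against the level of the geometries. From B3LYP-D3(BJ)/def2-SVP to M06-2X/6-311+G(d,p)//B3LYP-D3(BJ)/def2-SVP the barrier, counted from the reactant at its lowest located minimum, rises by 6.2 kcal/mol; both barriers are in electronic energy in the gas phase. From B3LYP-D3(BJ)/def2-SVP to PBE0-D3(BJ)/def2-SVP//B3LYP-D3(BJ)/def2-SVP the barrier, counted from the reactant at its lowest located minimum, rises by 3.2 kcal/mol; both barriers are in electronic energy in the gas phase. From B3LYP-D3(BJ)/def2-SVP to ωB97X-D/def2-SVP//B3LYP-D3(BJ)/def2-SVP the barrier, counted from the reactant at its lowest located minimum, rises by 7.3 kcal/mol; both barriers are in electronic energy in the gas phase.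

Continuum solvent models come last. The barrier, counted from the reactant at its lowest located minimum, moves by 0.2 kcal/mol on the way from the gas phase into a conductor-like polarizable continuum model of toluene, at B3LYP-D3(BJ)/def2-SVP, in electronic energy: the two values count as about the same. The barrier, counted from the reactant at its lowest located minimum, moves by 0.7 kcal/mol on the way from the gas phase into the SMD (solvation model based on density) continuum model of toluene, at B3LYP-D3(BJ)/def2-SVP, in electronic energy: the two values count as about the same. The barrier, counted from the reactant at its lowest located minimum, moves by 0.4 kcal/mol on the way from the gas phase into a conductor-like polarizable continuum model of acetonitrile, at B3LYP-D3(BJ)/def2-SVP, in electronic energy: the two values count as about the same. The barrier, counted from the reactant at its lowest located minimum, moves by 0.4 kcal/mol on the way from the gas phase into the SMD (solvation model based on density) continuum model of acetonitrile, at B3LYP-D3(BJ)/def2-SVP, in electronic energy: the two values count as about the same.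

The step leads to the ketone product. The calculation has a reaction energy of -20.5 kcal/mol between the reactant and the product, each at its lowest located minimum, in electronic energy at ωB97M-V/def2-TZVP//B3LYP-D3(BJ)/def2-SVP in the gas phase. The path shows a reaction energy of -28.2 kcal/mol between the minima at the two ends of the path, in electronic energy at ωB97M-V/def2-TZVP//B3LYP-D3(BJ)/def2-SVP in the gas phase. Its end points also carry a reaction energy of -28.1 kcal/mol between the minima at the two ends of the path, in electronic energy at B3LYP-D3(BJ)/def2-SVP in the gas phase. The blind forecast of -21.0 kcal/mol for the reaction energy in electronic energy between the reactant and the product, each at its lowest located minimum at ωB97M-V/def2-TZVP//B3LYP-D3(BJ)/def2-SVP in the gas phase turned out 0.5 kcal/mol too low, which counts as a hit.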